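Two bonds have to be made in `COC(=O)[C:5]#[N+:4][S-:1].CC(C)(C)[C:8]#[CH:9]>>COC(=O)[c:5]1[n:4][s:1][c:8](C(C)(C)C)[cH:9]1`: C5-C9 and S1-C8. As drawn, from left to right, this step is a 1,3-dipolar cycloaddition of a nitrile sulfide to an alkyne.

What has to be broken? Each bond of the reactants stays in place between its two atoms. C5-N4 and C9-C8 are drawn triple on the left and stand as ring bonds on the right.

What does each molecule bring to these bonds? The nitrile sulfide `COC(=O)[C:5]#[N+:4][S-:1]` is a chain of S1, N4 and C5. S1 carries a formal negative charge and is bonded to N4 alone, and N4 carries a formal positive charge. Beyond its triple bond to N4, C5 bears the ester group, a methyl ester. The alkyne `[CH:9]#[C:8]C(C)(C)C` is terminal: C9 bears a hydrogen, and C8 bears the tert-butyl group.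

Which end of the alkyne goes to which end of the nitrile sulfide? As drawn, S1 bonds to C8, the carbon with the tert-butyl group, and C5 bonds to C9, the carbon with the hydrogen.

What is new in the product `COC(=O)[c:5]1[cH:9][c:8](C(C)(C)C)[s:1][n:4]1`? It has a five-membered ring of S1, N4, C5, C9 and C8, closed by the two new bonds. The formal charges are gone. S1 now bears N4 and C8, C5 still bears the ester group, C8 the tert-butyl group, and C9 its hydrogen.

Both barriers are electronic energies in the gas phase, counted from the separated molecules, on geometries from B3LYP-D3(BJ)/def2-SVP. 2.5 kcal/mol at B3LYP-D3(BJ)/def2-SVP, 8.4 kcal/mol at ωB97M-V/def2-TZVP: this step's barrier moves by +5.9 kcal/mol between the two. In its class, 322 steps computed alike, the same change comes to +3.9 kcal/mol in the median and to between +3.2 kcal/mol and +5.2 kcal/mol in eight of ten: this step lies over the upper end of that span. The barrier at B3LYP-D3(BJ)/def2-SVP with the class's median added came within 1.3 kcal/mol of the barrier at ωB97M-V/def2-TZVP in eight of ten or more of these steps: allow for as much on a next step of the class. For this step the sum is 6.4 kcal/mol and the barrier at ωB97M-V/def2-TZVP 8.4 kcal/mol: 2.0 kcal/mol apart, outside the allowance; with nothing added the two barriers lie 5.9 kcal/mol apart; this step is one of the 322 steps counted.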